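Student: When these two molecules react, what moves where, and how high is the climb?

Begin with what is drawn. One reactant is `C/[CH:7]=[C:4](\C)[NH2:2]`. Its nitrogen N2 bears the hydrogen H2 and is bonded to C4. C4 bears a methyl group and is doubly bonded to C7, which bears a methyl group of its own. The other reactant is `[H]/[N:8]=[CH:3]/C`, in which N8 bears a hydrogen and is doubly bonded to C3, and C3 bears a methyl group. The product is `[H]/[N:2]=[C:4](\C)[CH:7](C)[NH:8][CH2:3]C`. Comparing the two sides of the arrow gives the list of changes. H2-C3 forms and C7-N8 forms. N2-H2 breaks. C4-N2 rises to a double bond, C4-C7 drops to a single bond, and C3-N8 drops to a single bond. The reacting atoms N2, C4, C7, N8, C3 and H2 make a ring of six atoms at the transition state.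

What would somebody say who had only these drawings? The forecaster reasoned that a closed ring of six reacting atoms should allow everything to happen in a single continuous stage through one transition state. The forecaster thought the pairing of the ends was awkward, because C7 should be rich in electrons and would have to bond to the end of the other partner that it also pictured as rich in electrons. It reasoned that C3 would have to take a hydrogen that N2 should carry as a protic one. The forecaster concluded that neither new bond would be helped by opposite charges, so the barrier was expected to lie above that of an ordinary ene reaction of carbon atoms. For the hydrogen, the forecaster argued that N2-H2 should weaken before H2-C3 made progress, since C3 would become a good acceptor only once the ring had partly closed. The forecaster judged that no bond should run ahead of the others, so the transition state was expected to be central.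

Now walk along the computed path. Two conventions are needed: energies are given in electronic energy at B3LYP-D3(BJ)/def2-SVP in the gas phase, unless something else is named, and a barrier is counted from the complex of the two partners; and the charges are IAO charges and the bond orders are of Wiberg's kind, in the IAO basis.

Look at where H2 stands between N2 and C3, and at the gap between C7 and N8, near the reactant end: at 3% of the stretch of the path in which the bonds change the electronic energy at B3LYP-D3(BJ)/def2-SVP in the gas phase is 18.0 kcal/mol above the complex of the two partners, with H2-C3 at 2.04 Å (bond order 0.04), C7-N8 at 2.35 Å (0.09), N2-H2 at 1.02 Å (0.88).

At the top of the climb, the calculation finds a barrier of 37.9 kcal/mol in electronic energy above the complex of the two partners at B3LYP-D3(BJ)/def2-SVP in the gas phase. On the same geometries, the second level yields a barrier of 45.1 kcal/mol in electronic energy above the complex of the two partners at ωB97M-V/def2-TZVP//B3LYP-D3(BJ)/def2-SVP in the gas phase. On the height, the blind forecast of 37.0 kcal/mol for the barrier in electronic energy above the complex of the two partners at B3LYP-D3(BJ)/def2-SVP in the gas phase was 0.9 kcal/mol too low, which counts as a hit.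

Where does this top lie? The blind forecast that the transition state would be central holds: judged by how far the bond changes have come, the transition state is central.

Past the top, look at the same three distances again on the product side: at 75% of the stretch of the path in which the bonds change the electronic energy at B3LYP-D3(BJ)/def2-SVP in the gas phase is 18.9 kcal/mol above the complex of the two partners, with H2-C3 at 1.10 Å (bond order 0.83), C7-N8 at 1.78 Å (0.84), N2-H2 at 1.70 Å (0.10).

Concerning the course of the path as a whole, the blind forecast that the path would run in one stage holds: along the path the bonds change in one stage.

That leaves the hydrogen's two bonds: the forecast that N2-H2 would change before H2-C3 along the path stays open: the calculation does not settle it.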